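Two bonds have to be made in `[CH2:3]=[S+:7][O-:4].C/[CH:6]=[CH:5]\c1cccnc1>>C[C@H:6]1[CH2:3][S:7][O:4][C@H:5]1c1cccnc1`: C3-C6 and O4-C5. C3-S7 drops to a single bond, and C6-C5 drops to a single bond. I read the ends of the dipole: C3 is a methylene end, S7 stands in the middle with a positive formal charge, and O4 carries the negative one. On the alkene, the methyl group stands on C6 and the pyridine ring on C5. C3, S7, O4, C5 and C6 make up a ring of five atoms in the product.

The step drawn here, read from left to right, is a 1,3-dipolar cycloaddition of a sulfine (a thiocarbonyl oxide) to an alkene.

At the saddle point the reacting atoms form a ring of five atoms, and the shape is exo. The saddle point and the minima on both sides were optimised at B3LYP-D3(BJ)/def2-SVP. Every other level is a single point on those geometries. So I have two questions. How high is the barrier at each level? How far does that number differ from one level to the next?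

I need a convention now: unless something else is named, an energy here is an electronic energy at B3LYP-D3(BJ)/def2-SVP in the gas phase, and a barrier is counted from the separated molecules. For the geometry's own level, the calculation gives a 10.0 kcal/mol barrier in electronic energy above the separated molecules at B3LYP-D3(BJ)/def2-SVP in the gas phase. Next comes an 18.1 kcal/mol barrier in electronic energy above the separated molecules at B3LYP/def2-SVP//B3LYP-D3(BJ)/def2-SVP in the gas phase. I move on to another functional and find a 10.1 kcal/mol barrier in electronic energy above the separated molecules at PBE0-D3(BJ)/def2-SVP//B3LYP-D3(BJ)/def2-SVP in the gas phase. The next single point brings a 15.4 kcal/mol barrier in electronic energy above the separated molecules at M06-2X/6-311+G(d,p)//B3LYP-D3(BJ)/def2-SVP in the gas phase. My final single point yields a 21.6 kcal/mol barrier in electronic energy above the separated molecules at ωB97M-V/def2-TZVP//B3LYP-D3(BJ)/def2-SVP in the gas phase.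

Now the two ends of the step, in the same order of levels. I begin with a reaction energy of -44.6 kcal/mol in electronic energy between the separate, relaxed molecules of the two sides at B3LYP-D3(BJ)/def2-SVP in the gas phase. Then I write down a reaction energy of -37.2 kcal/mol in electronic energy between the separate, relaxed molecules of the two sides at B3LYP/def2-SVP//B3LYP-D3(BJ)/def2-SVP in the gas phase. Next I note a reaction energy of -51.9 kcal/mol in electronic energy between the separate, relaxed molecules of the two sides at PBE0-D3(BJ)/def2-SVP//B3LYP-D3(BJ)/def2-SVP in the gas phase. After that stands a reaction energy of -49.1 kcal/mol in electronic energy between the separate, relaxed molecules of the two sides at M06-2X/6-311+G(d,p)//B3LYP-D3(BJ)/def2-SVP in the gas phase. I close this list with a reaction energy of -36.5 kcal/mol in electronic energy between the separate, relaxed molecules of the two sides at ωB97M-V/def2-TZVP//B3LYP-D3(BJ)/def2-SVP in the gas phase.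

Now I set the barriers against the geometry's own level, one at a time. I take the dispersion term by itself: at B3LYP-D3(BJ)/def2-SVP, in electronic energy, the D3(BJ) dispersion term lowers the barrier, counted from the separated molecules, by 8.1 kcal/mol. On to the next functional: in electronic energy in the gas phase, the change from B3LYP-D3(BJ)/def2-SVP to PBE0-D3(BJ)/def2-SVP//B3LYP-D3(BJ)/def2-SVP moves the barrier, counted from the separated molecules, by 0.2 kcal/mol, which counts as about the same. I go one single point further: in electronic energy in the gas phase, the change from B3LYP-D3(BJ)/def2-SVP to M06-2X/6-311+G(d,p)//B3LYP-D3(BJ)/def2-SVP raises the barrier, counted from the separated molecules, by 5.4 kcal/mol. That leaves one level on my list: in electronic energy in the gas phase, the change from B3LYP-D3(BJ)/def2-SVP to ωB97M-V/def2-TZVP//B3LYP-D3(BJ)/def2-SVP raises the barrier, counted from the separated molecules, by 11.6 kcal/mol.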